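I look at the drawing first: `N#CC[C:6](CC#N)=[S+:1][O-:8].C[C:4]#[C:3]CC#N>>C[C:4]1=[C:3](CC#N)[O:8][S:1][C:6]1(CC#N)CC#N`. C6 carries two cyanomethyl groups and a double bond to S1. S1 bears a positive formal charge and O8 a negative one. On the other partner, C4 carries a methyl group and C3 carries a cyanomethyl group. Between C4 and C3 I see a triple bond. Now I mark what changes. C6-C4 forms. O8-C3 forms. C6-S1 drops to a single bond. C4-C3 is a double bond in the product. The new ring has five atoms: C6, S1, O8, C3 and C4. The product carries no formal charges.

As drawn, from left to right, this step is a 1,3-dipolar cycloaddition of a sulfine (a thiocarbonyl oxide) to an alkyne.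

I have four questions. How high is the climb? From where do I count it? How does the number move when the method changes? And what happens when a continuum surrounds the molecules?

I take the climb first. The setting, unless another is named: electronic energy, ωB97M-V/def2-TZVP//B3LYP-D3(BJ)/def2-SVP, the gas phase, with a barrier measured from the separated molecules. The calculation finds a 22.0 kcal/mol barrier above the separated molecules, in electronic energy at ωB97M-V/def2-TZVP//B3LYP-D3(BJ)/def2-SVP in the gas phase.

Now the starting point. The two partners also form a complex, and that minimum is a zero of its own. From it I get a 28.4 kcal/mol barrier above the complex of the two partners, in electronic energy at ωB97M-V/def2-TZVP//B3LYP-D3(BJ)/def2-SVP in the gas phase.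

The geometries come from another method, and I can compare the two zeros there too. Counted from the complex of the two partners the barrier in electronic energy at B3LYP-D3(BJ)/def2-SVP in the gas phase is 9.9 kcal/mol higher than counted from the separated molecules. One caution: in a basis of this size each partner borrows the other's basis functions once the two are close, which lowers the complex and the transition state by a few kcal/mol against the separated molecules (basis-set superposition).

Next I keep the structures and change the method. With the saddle point and the minima on both sides kept as optimised at B3LYP-D3(BJ)/def2-SVP, the barrier in electronic energy above the separated molecules in the gas phase comes to 11.4 kcal/mol at B3LYP-D3(BJ)/def2-SVP, 10.7 kcal/mol at B3LYP-D3(BJ)/6-31G(d), 11.6 kcal/mol at PBE0-D3(BJ)/def2-SVP, 25.1 kcal/mol at ωB97X-D/def2-TZVP and 22.0 kcal/mol at ωB97M-V/def2-TZVP.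

I take the shifts one at a time. I start with the basis set alone: going from B3LYP-D3(BJ)/def2-SVP to B3LYP-D3(BJ)/6-31G(d)//B3LYP-D3(BJ)/def2-SVP, in electronic energy in the gas phase, moves the barrier, counted from the separated molecules, by 0.7 kcal/mol: the two values count as about the same. Then I swap the functional alone: going from B3LYP-D3(BJ)/def2-SVP to PBE0-D3(BJ)/def2-SVP//B3LYP-D3(BJ)/def2-SVP, in electronic energy in the gas phase, moves the barrier, counted from the separated molecules, by 0.2 kcal/mol: the two values count as about the same. The third swap changes functional and basis set at once: going from B3LYP-D3(BJ)/def2-SVP to ωB97X-D/def2-TZVP//B3LYP-D3(BJ)/def2-SVP, in electronic energy in the gas phase, raises the barrier, counted from the separated molecules, by 13.7 kcal/mol.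

That leaves the continuum, and I go solvent by solvent. The barrier, counted from the separated molecules, rises by 3.9 kcal/mol on the way from the gas phase into a conductor-like polarizable continuum model of acetonitrile, at B3LYP-D3(BJ)/def2-SVP, in electronic energy, and the barrier, counted from the separated molecules, rises by 4.3 kcal/mol on the way from the gas phase into the SMD (solvation model based on density) continuum model of acetonitrile, at B3LYP-D3(BJ)/def2-SVP, in electronic energy. For the second solvent, the barrier, counted from the separated molecules, rises by 2.1 kcal/mol on the way from the gas phase into a conductor-like polarizable continuum model of toluene, at B3LYP-D3(BJ)/def2-SVP, in electronic energy, and the barrier, counted from the separated molecules, rises by 3.1 kcal/mol on the way from the gas phase into the SMD (solvation model based on density) continuum model of toluene, at B3LYP-D3(BJ)/def2-SVP, in electronic energy.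

Where does the step lead? It ends with a reaction energy of -52.8 kcal/mol between the minima at the two ends of the path, in electronic energy at B3LYP-D3(BJ)/def2-SVP in the gas phase. I also note a reaction energy of -45.8 kcal/mol between the minima at the two ends of the path, in electronic energy at ωB97M-V/def2-TZVP//B3LYP-D3(BJ)/def2-SVP in the gas phase.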